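Take a look at the structures with me: `COC(=O)[C:4]1=[C:1](C)[O:5][C:10](=[O:9])[C:2]1=[O:6]>>COC(=O)[C:4]([C:1](C)=[O:5])=[C:2]=[O:6].[C-:10]#[O+:9]`. What sits on the ring? C4 bears a methyl ester group, C1 next to it bears a methyl group, and the two neighbouring carbons C2 and C10 each carry a carbonyl oxygen, O6 on C2 and O9 on C10.

As drawn, from left to right, this step is a loss of carbon monoxide from a furan-2,3-dione to an alpha-oxoketene.

Now walk around the ring with me. It has five members: C4, C1, O5, C10 and C2, and O5 is its one oxygen. You find a double bond between C4 and C1, and C1 is also joined to O5. C10 links O5 to C2, and C2 closes the ring at C4. Which atom leaves? It is C10, taking O9 with it, and you can see that it is held in the ring by two bonds. O5-C10 breaks, and C10-C2 breaks. Two bonds break, and none forms as drawn. The ring is open, and C10-O9 rises to a triple bond in the carbon monoxide, `[C-]#[O+]`. What becomes of the rest of the ring? O5 now has C1 as its one neighbour, and O5-C1 rises to a double bond. C4-C1 drops to a single bond, and C2-C4 rises to a double bond. That gives you the open-chain product, `COC(=O)[C:4](=[C:2]=[O:6])[C:1](C)=[O:5]`: C4 now bears a ketene unit through C2, an acetyl group through C1, and its methyl ester group.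

Geometries from B3LYP-D3(BJ)/def2-SVP; on them electronic energies in the gas phase, barriers from the reactant at its lowest located minimum. This step's barrier reads 28.0 kcal/mol at B3LYP-D3(BJ)/def2-SVP and 24.8 kcal/mol at B3LYP-D3(BJ)/def2-TZVP, a move by -3.2 kcal/mol. Eight of ten of the 219 steps of its class computed alike show a move between -4.3 kcal/mol and -2.9 kcal/mol, with a median of -3.4 kcal/mol: this step lies inside that span. A next step of this class computed alike: its barrier at B3LYP-D3(BJ)/def2-SVP plus the class's median, give or take 0.9 kcal/mol, is what to expect at B3LYP-D3(BJ)/def2-TZVP: it held in eight of ten or more of these steps. For this step the sum is 24.6 kcal/mol and the barrier at B3LYP-D3(BJ)/def2-TZVP 24.8 kcal/mol: 0.2 kcal/mol apart, within the allowance.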